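Notes to self on this step, structures before numbers. In `CC(=O)/[CH:5]=[N+:2](/C)[O-:6]`, C5 carries an acetyl group and one hydrogen and is double-bonded to N2. N2 also carries a methyl group and O6, with the formal plus charge on N2 and the formal minus charge on O6. In `CN(C)C(=O)[C:1]#[CH:7]`, C1 carries the dimethylamide group, and C7, at the other end of the triple bond, carries only a hydrogen.

The step as drawn: `CC(=O)/[CH:5]=[N+:2](/C)[O-:6].CN(C)C(=O)[C:1]#[CH:7]>>CC(=O)[C@H:5]1[N:2](C)[O:6][CH:7]=[C:1]1C(=O)N(C)C`

The step drawn here, read from left to right, is a 1,3-dipolar cycloaddition of a nitrone to an alkyne.

Two bonds have to form, C5-C1 and O6-C7. C5-N2 drops to a single bond, and C1-C7 drops to a double bond. At the saddle point the reacting atoms form a ring of five atoms. That saddle point and the minima on both sides were optimised at B3LYP-D3(BJ)/def2-SVP. The two other levels, B3LYP-D3(BJ)/6-31G(d) and M06-2X/6-31G(d), are single points on those geometries.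

Open questions for this one saddle point: how high is the barrier at the geometry's own level, what do the two single points give, and how far apart are the numbers?

Energies are given in electronic energy at B3LYP-D3(BJ)/def2-SVP in the gas phase and a barrier is counted from the separated molecules, unless something else is named. For the saddle point, the calculation gives a barrier that comes to 2.8 kcal/mol in electronic energy above the separated molecules at B3LYP-D3(BJ)/def2-SVP in the gas phase. The first single point has a barrier that comes to 2.5 kcal/mol in electronic energy above the separated molecules at B3LYP-D3(BJ)/6-31G(d)//B3LYP-D3(BJ)/def2-SVP in the gas phase. The second single point comes out with a barrier that comes to 3.7 kcal/mol in electronic energy above the separated molecules at M06-2X/6-31G(d)//B3LYP-D3(BJ)/def2-SVP in the gas phase.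

Now the two ends of the step, with `CC(=O)[C@@H]1C(C(=O)N(C)C)=CON1C` on the right and the two reactants on the left. What separates them in energy? The optimised minima have a reaction energy that comes to -49.9 kcal/mol in electronic energy between the separate, relaxed molecules of the two sides at B3LYP-D3(BJ)/def2-SVP in the gas phase. For the first single point, the entry is a reaction energy that comes to -50.6 kcal/mol in electronic energy between the separate, relaxed molecules of the two sides at B3LYP-D3(BJ)/6-31G(d)//B3LYP-D3(BJ)/def2-SVP in the gas phase. The second single point gives a reaction energy that comes to -55.8 kcal/mol in electronic energy between the separate, relaxed molecules of the two sides at M06-2X/6-31G(d)//B3LYP-D3(BJ)/def2-SVP in the gas phase.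

Back to the barrier, and the last question: what separates each single point from the geometry's own level? Taking the levels in the same order, going from B3LYP-D3(BJ)/def2-SVP to B3LYP-D3(BJ)/6-31G(d)//B3LYP-D3(BJ)/def2-SVP, in electronic energy in the gas phase, moves the barrier, counted from the separated molecules, by 0.3 kcal/mol: the two values count as about the same. For the remaining level, going from B3LYP-D3(BJ)/def2-SVP to M06-2X/6-31G(d)//B3LYP-D3(BJ)/def2-SVP, in electronic energy in the gas phase, moves the barrier, counted from the separated molecules, by 0.9 kcal/mol: the two values count as about the same. Outside that comparison, for steps of this kind the more reliable ωB97M-V/def2-TZVP puts the reaction energy about 5 kcal/mol higher than M06-2X/6-31G(d) does, which would make it about -51 kcal/mol for this step. For steps of this kind ωB97M-V/def2-TZVP puts the barrier about 3 kcal/mol higher than M06-2X/6-31G(d) does, which would make it about 7 kcal/mol for this step.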